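`C/[C:7](=[CH:9]/[C:6](C(F)(F)F)=[O:1])[O:8][C:2](=O)c1cccc(C#N)c1`

C2 is the carbonyl carbon of an acyl group whose other substituent is a benzene ring bearing a cyano group, and it is bonded to O8. O8 sits on C7, which also carries a methyl group and is double-bonded to C9, a carbon with one hydrogen. C9 is joined to C6, which carries the trifluoromethyl group and the carbonyl oxygen O1. The reaction as drawn is `C/[C:7](=[CH:9]/[C:6](C(F)(F)F)=[O:1])[O:8][C:2](=O)c1cccc(C#N)c1>>C[C:7](/[CH:9]=[C:6](/C(F)(F)F)[O:1][C:2](=O)c1cccc(C#N)c1)=[O:8]`. As drawn, from left to right, this step is a 1,5-shift of an acyl group between the two oxygens of an enol ester of a 1,3-dicarbonyl compound. Reading the two drawn ends against each other, O1-C2 forms and O8-C2 breaks. C6-C9 rises to a double bond, C7-O8 rises to a double bond, O1-C6 drops to a single bond, and C9-C7 drops to a single bond.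

How high is the saddle point between these two ends? What becomes of that number when the kind of energy or the level of theory changes? And where does the step end, measured from its start? What follows is electronic energy at ωB97M-V/def2-TZVP on geometries from B3LYP-D3(BJ)/def2-SVP in the gas phase wherever nothing else is named, with each barrier counted from the reactant at its lowest located minimum. The calculation assigns the step a 17.5 kcal/mol barrier in electronic energy above the reactant at its lowest located minimum at ωB97M-V/def2-TZVP//B3LYP-D3(BJ)/def2-SVP in the gas phase.

Zero-point vibration enters next, giving a 16.6 kcal/mol barrier in electronic energy with zero-point energy above the reactant at its lowest located minimum at ωB97M-V/def2-TZVP//B3LYP-D3(BJ)/def2-SVP in the gas phase. Enthalpy is the next stop, with a 16.2 kcal/mol barrier in enthalpy above the reactant at its lowest located minimum at ωB97M-V/def2-TZVP//B3LYP-D3(BJ)/def2-SVP in the gas phase. The free energy comes after it, with a 17.6 kcal/mol barrier in free energy (harmonic, 1 atm) above the reactant at its lowest located minimum at ωB97M-V/def2-TZVP//B3LYP-D3(BJ)/def2-SVP in the gas phase. The treatment of low modes after Grimme gives each vibration an entropy between that of a harmonic oscillator and that of a free rotor, the closer to the rotor the softer the vibration, while zero-point energy and enthalpy stay harmonic. This treatment gives a 17.2 kcal/mol barrier in free energy (low modes after Grimme, 1 atm) above the reactant at its lowest located minimum at ωB97M-V/def2-TZVP//B3LYP-D3(BJ)/def2-SVP in the gas phase. The last choice is the standard state, and the harmonic treatment then gives a 17.6 kcal/mol barrier in free energy (harmonic, 1 M) above the reactant at its lowest located minimum at ωB97M-V/def2-TZVP//B3LYP-D3(BJ)/def2-SVP in the gas phase. The treatment of low modes gives a 17.2 kcal/mol barrier in free energy (low modes after Grimme, 1 M) above the reactant at its lowest located minimum at ωB97M-V/def2-TZVP//B3LYP-D3(BJ)/def2-SVP in the gas phase.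

The geometries can also stay as they are while the level of theory changes. Keeping the structures of the saddle point and of the minima on both sides as B3LYP-D3(BJ)/def2-SVP gave them, the barrier in electronic energy above the reactant at its lowest located minimum in the gas phase is 15.8 kcal/mol at B3LYP-D3(BJ)/def2-SVP, 19.6 kcal/mol at M06-2X/6-31G(d), 15.8 kcal/mol at PBE0-D3(BJ)/def2-SVP and 17.5 kcal/mol at ωB97M-V/def2-TZVP. The remaining question here is how each level stands against the one that made the geometries. Going from B3LYP-D3(BJ)/def2-SVP to M06-2X/6-31G(d)//B3LYP-D3(BJ)/def2-SVP, in electronic energy in the gas phase, raises the barrier, counted from the reactant at its lowest located minimum, by 3.8 kcal/mol. In the other case, going from B3LYP-D3(BJ)/def2-SVP to PBE0-D3(BJ)/def2-SVP//B3LYP-D3(BJ)/def2-SVP, in electronic energy in the gas phase, moves the barrier, counted from the reactant at its lowest located minimum, by 0.1 kcal/mol, which counts as about the same.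

That leaves the far end of the path. The step has a reaction energy of 0.3 kcal/mol in electronic energy between the minima at the two ends of the path at B3LYP-D3(BJ)/def2-SVP in the gas phase. It has a reaction energy of 0.0 kcal/mol in electronic energy between the minima at the two ends of the path at ωB97M-V/def2-TZVP//B3LYP-D3(BJ)/def2-SVP in the gas phase.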